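`CC(=O)OCC[C@@:4]1([O:1]C)[N:7]=[N:9]1`

On the reacting carbon C4 sit a methoxy group, bound through O1, and a side chain that starts at a methylene carbon. The remaining two positions on C4 are taken by the nitrogen atoms N7 and N9, so C4 bears no hydrogen. O1 is a direct neighbour of C4 and holds a methyl group on its other side. Along the chain, the methylene group next to C4 is joined to a further methylene group, and that one carries the single-bonded oxygen of an ester group. This ester oxygen is the third atom out from C4, and the carbonyl carbon beyond it ends in a methyl group. The reactant contains one three-membered ring, made of one carbon and two nitrogen atoms, and the two nitrogen atoms of that ring are joined by a double bond. As drawn, the reaction is `CC(=O)OCC[C@@:4]1([O:1]C)[N:7]=[N:9]1>>CC(=O)OCC[C:4][O:1]C.[N:7]#[N:9]`. As drawn, from left to right, this step is a loss of dinitrogen from a diazirine to a carbene.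

The reactant is the diazirine `C[O:1][C:4]1(CCOC(C)=O)[N:7]=[N:9]1`, and the two products are the carbene `C[O:1][C:4]CCOC(C)=O` and dinitrogen `[N:7]#[N:9]`. Between these structures, C4-N7 and C4-N9 break. Both of these bonds start at C4, so the ring opens at its carbon and is gone from the products. N7-N9 rises to a triple bond, and N7 and N9 leave as one molecule of dinitrogen. One molecule thus becomes two, and no bond between new partners is drawn. In the carbene, C4 has two neighbours, O1 and the methylene carbon of the chain, the same two groups that it carried in the ring. The methyl group stays on O1. The side chain keeps all its drawn connections, from the two methylene groups through the ester oxygen and the carbonyl group to the terminal methyl group. All the structures are drawn with no formal charges. The changes as drawn are therefore confined to C4, N7 and N9, the three atoms of the ring.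

Energies are electronic, at B3LYP-D3(BJ)/def2-SVP in the gas phase, counted from the minimum at the reactant end of the path; how far a bond has come means the share made of its change in Wiberg bond order between the path's two ends. The step has a barrier of 27.0 kcal/mol and a reaction energy of +3.0 kcal/mol. At the saddle point C4-N7 measures 1.71 Å (bond order 0.68) and C4-N9 measures 2.01 Å (bond order 0.52). At the saddle point the two breaking bonds have come 36% of their way on the mean; its class, 54 steps computed alike, has a median of 37%, with eight of ten from 31% to 42%: this step lies inside that span. Halved at the median of their reaction energies, +2.2 kcal/mol, these steps show a median of 35% at the saddle points of the half with the lower reaction energies and of 41% in the other half: in this class the bonds have come less far at the saddle points of the steps with the lower reaction energies; this step is of the half with the higher reaction energies. Three classes computed alike, in the order of their median reaction energies, each with that median and with the median of how far the bonds have come at its saddle points: a 1,3-dipolar cycloaddition of a nitrile ylide to a nitrile, 32 steps: -57.0 kcal/mol, 23%; a concerted [3,3] rearrangement of an O-allylic thiono compound to the S-allylic thiolo compound, 38 steps: -10.3 kcal/mol, 43%; this step's class, 54 steps: +2.2 kcal/mol, 37%. In this step's class the bonds have come within 6 points of the class's median in eight of ten or more of the steps: so much to allow for on a next step of the class; less far the lower that next step's reaction energy. On the same geometries the more reliable ωB97M-V/def2-TZVP gives this step a reaction energy of -2.4 kcal/mol. In electronic energy the step is therefore downhill, not uphill. At ωB97M-V/def2-TZVP the median reaction energy for this step's class would be about -3 kcal/mol in place of +2.2 kcal/mol, so over half of the steps counted for it are downhill, not uphill.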